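`CC(C)/[CH:9]=[S+:2]/[O-:1].C[C:7](C1CC1)=[CH2:8]>>CC(C)[C@H:9]1[S:2][O:1][CH2:8][C@@:7]1(C)C1CC1`

`CC(C)/[CH:9]=[S+:2]/[O-:1].C[C:7](c1ccoc1)=[CH2:8]>>CC(C)[C@H:9]1[S:2][O:1][CH2:8][C@@:7]1(C)c1ccoc1`

Taken from left to right as drawn, the one reaction is a 1,3-dipolar cycloaddition of a sulfine (a thiocarbonyl oxide) to an alkene and so is the other.

The cyclopropyl member and the 3-furyl member have the same sulfine on the left-hand side: C9 bears an isopropyl group and one hydrogen and is doubly bonded to S2, and S2 is bonded to O1, with a formal positive charge on S2 and a formal negative charge on O1. Beside it stands an alkene whose C7 is doubly bonded to the methylene end C8 and carries a methyl group and the group that varies. The right-hand side of each reaction is one neutral molecule with a five-membered ring, running C9, S2, O1, C8, C7 and back to C9. Two bonds form, C9-C7 and O1-C8. C9-S2 drops to a single bond, C7-C8 drops to a single bond, and the formal charges on S2 and O1 are gone. The one group that is changed stands on C7: a three-membered carbon ring in the cyclopropyl member, and in the 3-furyl member a five-membered ring with one oxygen atom, joined to C7 through a ring carbon that is not bonded to that oxygen. On the left-hand side this group is bonded directly to the alkene carbon C7; on the right-hand side it is bonded directly to the ring carbon C7, which holds the new bond to C9.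

One definition serves both members: right-hand side less left-hand side, taken between the separate, relaxed molecules of the two sides; gas phase and electronic energy are common to the four reaction energies; the same structures, those optimised at B3LYP-D3(BJ)/def2-SVP, are used at both levels; reaction energies are ranked with their signs, the more negative being the lower, and not ranked at 1.0 kcal/mol or less apart.

At B3LYP/def2-SVP, -27.9 kcal/mol is computed as the reaction energy of the cyclopropyl member, -26.8 kcal/mol as that of the 3-furyl member; the difference comes to 1.1 kcal/mol, and the lower value belongs to the cyclopropyl member.

The reaction energies at B3LYP-D3(BJ)/def2-SVP are -39.8 kcal/mol (the cyclopropyl member) and -39.5 kcal/mol (the 3-furyl member); with a difference of 0.3 kcal/mol no lower member is named.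

Run the 3-furyl member's reaction forwards and the cyclopropyl member's backwards, on paper: the energy of that exchange is the 3-furyl member's reaction energy less the cyclopropyl member's.

Between B3LYP/def2-SVP and B3LYP-D3(BJ)/def2-SVP the shifts in reaction energy are -11.9 kcal/mol for the cyclopropyl member, -12.7 kcal/mol for the 3-furyl member; the difference was +1.1 kcal/mol and becomes +0.3 kcal/mol: a change of 0.8 kcal/mol.

The count for this class covers 480 pairs built from 376 reactions: a pair's difference changes by a median of 0.5 kcal/mol, against 9.4 kcal/mol for a reaction energy alone, both as sizes; in eight pairs out of ten the change is 1.2 kcal/mol or less; a lower member can be named at B3LYP/def2-SVP in 372 pairs: at B3LYP-D3(BJ)/def2-SVP the same member is lower in 347, the other in none, and the call is too close in 25; that count includes this pair.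

For a pair of the class that was not counted, take the difference at B3LYP-D3(BJ)/def2-SVP to be its value at B3LYP/def2-SVP: within 1.2 kcal/mol of that value eight times out of ten; the lower member stays the lower in 347 of 372 pairs that can be ranked; for a single reaction energy the median shift is 9.4 kcal/mol, two times the difference's 0.5 kcal/mol or more; whether either level is right in itself, these counts do not say.

In this pair the difference changes by 0.8 kcal/mol, within the rule's 1.2 kcal/mol; the ranking that can be given at B3LYP/def2-SVP, with the cyclopropyl member lower, is too close to call at B3LYP-D3(BJ)/def2-SVP.

How often such an estimate holds was counted on some computed cases of the class; for further cases it may hold less often.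

Oxidised sulfur needs a larger basis than def2-SVP. B3LYP-D3(BJ)/def2-SVP puts the reaction energies too low: on the same geometries ωB97M-V/def2-TZVP gives -31.7 kcal/mol for the cyclopropyl member and -31.6 kcal/mol for the 3-furyl member.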